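I take the drawing first: `COC(=O)[C:9](C(C)=O)=[N+:7]=[N-:8].C1COC([C:1]#[CH:3])O1>>COC(=O)[C@:9]1(C(C)=O)[N:7]=[N:8][CH:3]=[C:1]1C1OCCO1`. The forecaster thought at once of the two carbonyl groups on C9. I keep that in mind and read the rest. C9 carries the ester group and the acetyl group. C9 is joined to N7, and N7 is joined to N8. C1 and C3 share a triple bond. C1 carries a five-membered ring with two oxygens, and C3 is the terminal carbon with its hydrogen. Two bonds must form: C9-C1 and N8-C3. In the product C9 has four single bonds, N7 and N8 share a double bond, and C1 and C3 share a double bond. As drawn, from left to right, this step is a 1,3-dipolar cycloaddition of a diazo compound to an alkyne. Partner A is `COC(=O)[C:9](=[N+:7]=[N-:8])C(C)=O`, which bears N7, N8 and C9, and partner B is `[CH:3]#[C:1]C1OCCO1`, which bears C1 and C3.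

What did the forecaster make of this? It reasoned that the ester and the acetyl group would drain electron density from the diazo group. It argued that N8 would then be the electrophilic end and that C9 would be a poor nucleophile. Partner B was thought to be essentially unactivated. The forecaster judged that the two partners would be poorly matched. It concluded that this would push the barrier up. Then it thought about the lengths. The forecaster expected the two forming bonds to be unequal. The forecaster reasoned that C9-C1 would stay the longer one, because it would join two substituted carbons and C9 would be the weaker nucleophile. It expected N8-C3 to be the more advanced one, because that bond would join the electrophilic nitrogen to a bare terminal carbon. It thought that both distances would still be some way from their final values. The forecaster pictured a central transition state, midway along the path.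

I put the forecast down and turn to the calculation. Now the height of the climb. Here the level is ωB97M-V/def2-TZVP//B3LYP-D3(BJ)/def2-SVP in the gas phase, energies are told in free energy (low modes after Grimme, 1 M) and a barrier is measured from the complex of the two partners, save where something else is named. Keeping the structures of the saddle point and of the minima on both sides as B3LYP-D3(BJ)/def2-SVP gave them, the barrier in free energy (low modes after Grimme, 1 M) above the complex of the two partners in the gas phase is 23.4 kcal/mol at B3LYP-D3(BJ)/def2-SVP, 21.9 kcal/mol at B3LYP-D3(BJ)/6-31G(d), 22.2 kcal/mol at PBE0-D3(BJ)/def2-SVP, 24.2 kcal/mol at PBE0-D3(BJ)/def2-TZVP and 27.3 kcal/mol at ωB97M-V/def2-TZVP. The blind forecast of 25.0 kcal/mol for the barrier in free energy (low modes after Grimme, 1 M) above the complex of the two partners at ωB97M-V/def2-TZVP//B3LYP-D3(BJ)/def2-SVP in the gas phase came out 2.3 kcal/mol too low.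

Next I go to the far end of the path. For the whole step, the calculation gives a -35.8 kcal/mol reaction energy at ωB97M-V/def2-TZVP//B3LYP-D3(BJ)/def2-SVP in the gas phase, in free energy (low modes after Grimme, 1 M), between the minima at the two ends of the path. What does a continuum medium do to the climb? At B3LYP-D3(BJ)/def2-SVP, in electronic energy, a conductor-like polarizable continuum model of acetonitrile in place of the gas phase raises the barrier, counted from the complex of the two partners, by 1.5 kcal/mol. At B3LYP-D3(BJ)/def2-SVP, in electronic energy, the SMD (solvation model based on density) continuum model of toluene in place of the gas phase moves the barrier, counted from the complex of the two partners, by 0.1 kcal/mol: the two values count as about the same. And how do the frontier orbitals line up? The gap from the HOMO of partner A to the LUMO of partner B at B3LYP-D3(BJ)/def2-SVP, 7.8 eV, is larger than the gap from the HOMO of partner B to the LUMO of partner A at B3LYP-D3(BJ)/def2-SVP, 4.9 eV.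

I leave the energies and go to the geometry. The saddle point carries a single imaginary frequency of 460i cm-1. Of the stretching of the two forming bonds in the imaginary mode, C9-C1 makes up 50%. I want the forming bonds one at a time. The optimised structure has C9-C1 measuring 2.25 Å at the transition state. The forecast of 2.35 Å for C9-C1 came out 0.10 Å too long, which counts as a hit. I go across to the nitrogen end and find N8-C3 measuring 2.14 Å. The forecast of 2.20 Å for N8-C3 came out 0.06 Å too long, which counts as a hit. For scale, I note C9-C1 measuring 1.50 Å at the product end of the path and N8-C3 measuring 1.42 Å.

Lengths alone do not satisfy me, so I take a second ruler. By bond order is meant the Wiberg bond order in the IAO basis, by charge the IAO charge, at B3LYP-D3(BJ)/def2-SVP. Which way has charge moved between the partners? Partner A has given up 0.03 e of charge at the transition state, and partner B has taken up 0.03 e of charge at the transition state. I compare C9 with itself and read a charge of -0.16 e on C9 at the reactant end of the path beside a charge of -0.08 e on C9 at the transition state.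

Now the bonds. The forming pair shows a bond order of 0.29 for C9-C1 and a bond order of 0.34 for N8-C3. Beside that pair I set a bond order of 1.20 for C9-N7, a bond order of 2.49 for C1-C3 and a bond order of 2.30 for N7-N8. How do the two forming bonds move against each other? Along the path N8-C3 and C9-C1 change together. Along the path the bonds change in one stage. At the transition state, N8-C3 and C9-C1 are about equally far along.

One question remains, the look of the transition state. The two forming bonds have made 30% of their change in bond order on average at the transition state. The blind forecast that the transition state would be central does not hold: this is an early transition state.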